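`O=[S:3]1(=O)[CH2:7][CH:8]=[CH:6][CH:10]=[C:2](Br)[CH2:9]1>>O=[S:3]=O.Br[C:2](/[CH:10]=[CH:6]\[CH:8]=[CH2:7])=[CH2:9]`

`CO[C:2]1=[CH:10][CH:6]=[CH:8][CH2:7][S:3](=O)(=O)[CH2:9]1>>CO[C:2](/[CH:10]=[CH:6]\[CH:8]=[CH2:7])=[CH2:9].O=[S:3]=O`

Read from left to right, both reactions drawn here are of one class: each is a cheletropic loss of sulfur dioxide from a 2,7-dihydrothiepine 1,1-dioxide to a hexa-1,3,5-triene whose middle double bond is cis along the chain.

What stays the same in both reactions is the ring and what happens to it. Each starting molecule is a seven-membered ring of six carbons and one sulfur, and that sulfur carries two oxygens. In the bromo member and the methoxy member alike, S3 is bonded to two methylene carbons, C7 and C9, and the ring runs from C7 through C8, C6, C10 and C2 to C9. Two bonds break, C7-S3 and C9-S3, and the drawing shows no new bond between atoms that were unbonded. S3 ends up with its two oxygens as sulfur dioxide. C7-C8 rises to a double bond, C6-C10 rises to a double bond and C2-C9 rises to a double bond, while C8-C6 drops to a single bond and C10-C2 drops to a single bond. The six carbons remain joined as an open chain, a hexatriene, with C6-C10 as its middle double bond. The one change is the group on C2: a bromine atom in the bromo member, a methoxy group bonded through its oxygen in the methoxy member. C2 has no bond to sulfur; it sits next to C9, which loses one. Each triene keeps its group on C2.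

One set of geometries, from B3LYP-D3(BJ)/def2-SVP, serves both kinds of energy, and the harmonic frequencies come from there too; both members' barriers are counted from the reactant at its lowest located minimum; the level and the medium stay the same throughout: B3LYP-D3(BJ)/def2-SVP, in the gas phase; a gap is called only where it is larger than 1.0 kcal/mol; a zero-point-corrected energy holds the electronic energy and the zero-point energy of the harmonic vibrations.

In electronic energy the calculation gives 19.6 kcal/mol for the bromo member and 17.4 kcal/mol for the methoxy member: the two lie 2.2 kcal/mol apart, and the methoxy member has the lower barrier.

The bromo member's barrier stands at 16.9 kcal/mol and the methoxy member's at 15.2 kcal/mol in the zero-point-corrected energy, a gap of 1.7 kcal/mol with the methoxy member as the lower.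

The barriers move by -2.7 kcal/mol for the bromo member and by -2.2 kcal/mol for the methoxy member between electronic energy and the zero-point-corrected energy; taken as the methoxy member's barrier less the bromo member's, the gap is -2.2 kcal/mol in electronic energy and -1.7 kcal/mol in the zero-point-corrected energy, a move of 0.5 kcal/mol.

Among 128 counted pairs that 92 reactions of the class form, 2.8 kcal/mol is the median size of a barrier's move and 0.1 kcal/mol that of a gap's; eight of ten gaps move by 0.2 kcal/mol or less; of the 67 pairs whose gap is called in electronic energy, the order in the zero-point-corrected energy is the same in 62, the reverse in none and too close to call in 5; this pair is among those counted.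

For a further pair of this class, what the gap is in electronic energy serves as the estimate in the zero-point-corrected energy, and eight of ten stay within 0.2 kcal/mol of that; against a gap's 0.1 kcal/mol, a barrier's own median move is 2.8 kcal/mol: twice as much or more; these numbers leave aside how near the harmonic treatment comes to the truth.

Here the gap moves by 0.5 kcal/mol, which is beyond the allowance of 0.2 kcal/mol; the pair's order holds: the methoxy member has the lower barrier in electronic energy and in the zero-point-corrected energy.

How often such an estimate holds was counted on some computed cases of the class; for further cases it may hold less often.

Outside that comparison, on the same geometries, the more reliable ωB97M-V/def2-TZVP gives electronic barriers of 36.2 kcal/mol for the bromo member and 34.6 kcal/mol for the methoxy member.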